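What does the step `COc1cccc(S[C:6]([O:1][CH2:9][CH:5]=[CH2:2])=[S:3])c1>>COc1cccc(S[C:6](=[O:1])[S:3][CH2:2][CH:5]=[CH2:9])c1` do to its bonds, and what barrier does it have?

On the left, C6 carries three heteroatoms: S3 by a double bond, O1 by a single bond, and a further sulfur that links C6 to a benzene ring, where a methoxy group stands meta to that sulfur. O1 bears an allyl chain through C9, a methylene carbon with two hydrogens. C9 is joined to C5, a methine carbon with one hydrogen, and C5 is joined by a double bond to C2, a methylene end.

The step drawn here, read from left to right, is a concerted [3,3] rearrangement of an O-allylic thiono compound to the S-allylic thiolo compound.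

The new sigma bond is S3-C2, which forms between the thiocarbonyl sulfur and the methylene end of the chain. O1-C9 breaks. Around C6, C6-O1 rises to a double bond, and S3-C6 drops to a single bond. Within the chain, C9-C5 rises to a double bond, and C5-C2 drops to a single bond. At the saddle point the reacting atoms form a ring of six atoms, a boat. In the product, S3 bears the allyl chain through C2, which is now a methylene carbon joined to sulfur, and C9 is now the methylene end of the chain. C6 is now a carbonyl carbon, with O1 as its oxygen and a sulfur on each side.

The geometries come from B3LYP-D3(BJ)/def2-SVP; the barriers, electronic energies in the gas phase, count from the reactant at its lowest located minimum. Between B3LYP/def2-SVP and B3LYP-D3(BJ)/def2-SVP this step's barrier moves by -1.0 kcal/mol: from 27.8 kcal/mol to 26.8 kcal/mol. Over 201 steps of the class, computed alike, that change has a median of -2.2 kcal/mol; its middle eight tenths run from -3.5 kcal/mol to -1.0 kcal/mol: this step lies at the upper edge of that span. For a next step of this class computed alike, add the class's median to its barrier at B3LYP/def2-SVP and allow 1.3 kcal/mol either way for the barrier at B3LYP-D3(BJ)/def2-SVP: eight of ten or more of the counted steps lay inside. With nothing added this step's barriers at B3LYP/def2-SVP and at B3LYP-D3(BJ)/def2-SVP lie 1.0 kcal/mol apart; the class's median added gives a sum of 25.6 kcal/mol, 1.2 kcal/mol away: within the allowance; for this one step adding the median widens the miss. This step is not among the 201 steps counted.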